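Start with what is drawn, and take your time over it. The reactant is `O=[C:4]1[CH2:2][CH:8]=[C:9](c2ccc(F)cc2)[CH2:5][O:3]1`, a ring of six atoms. Go round it with me: C4 is the carbonyl carbon, C2 is a methylene next to it, C8 and C9 share the ring's double bond, C5 is a second methylene, and O3 is the ring oxygen that joins C5 to C4. What sits on the ring? A para-fluorophenyl group on C9, and the carbonyl oxygen on C4. The products are `O=C=O` and the diene `C=CC(=C)c1ccc(F)cc1`.

Which bonds have to go? C2-C4 breaks and C5-O3 breaks. Within the carbon chain, C2-C8 rises to a double bond, C9-C5 rises to a double bond, and C8-C9 drops to a single bond. O3-C4 rises to a double bond in the small product.

What would you say about this with only the drawing in front of you? A forecaster who saw nothing else expected a single continuous motion with no intermediate, since it counted six electrons moving round the ring. The forecaster reasoned that cleavage at the oxygen would leave O3 comfortable as a carboxylate-like oxygen. It reasoned that C5 would take on allylic positive character, which it mistakenly thought the aryl group on C9 could spread out, though C9 is the middle carbon of the allyl unit and the charge sits on the ends, C5 and C8. The forecaster thought that opening C2-C4 would instead put negative character on C2, and wrongly supposed that nothing would steady it well there, overlooking that this charge would be allylic and conjugated through C8-C9 with the aryl group. So the carbon-oxygen bond was expected to stretch sooner and the carbon-carbon bond to trail it. The forecaster argued that both sigma bonds should have to stretch a long way while the new pi bonds are still incomplete, so the saddle point should lie toward the product side. It also expected the cost of the bond breaking to be eased only slightly by the substituent.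

Now walk the path. Two conventions come with us: by bond order is meant the Wiberg bond order in the IAO basis, by charge the IAO charge, and barriers are counted from the minimum at the reactant end of the path; unless something else is named they are given in electronic energy, in the gas phase, at B3LYP-D3(BJ)/def2-SVP.

Look at the two breaking bonds near the top of the climb: at 51% of the stretch of the path in which the bonds change the electronic energy at B3LYP-D3(BJ)/def2-SVP in the gas phase is 40.9 kcal/mol above the minimum at the reactant end of the path, with C2-C4 at 1.77 Å (bond order 0.62), C5-O3 at 2.15 Å (0.32). Where is the saddle point itself? In the calculation, the transition state comes at 52% of the stretch of the path in which the bonds change. As to that position, the blind forecast that the transition state would be late does not hold: judged by how far the bond changes have come, the transition state is central.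

Do the two bonds travel side by side? Regarding the sequence: the forecast that C5-O3 would change before C2-C4 along the path holds: along the path C2-C4 lags behind C5-O3.

Next, turn to the product end of the path and look at the same pair of distances there: at 96% of the stretch of the path in which the bonds change the electronic energy at B3LYP-D3(BJ)/def2-SVP in the gas phase is 19.6 kcal/mol above the minimum at the reactant end of the path, with C2-C4 at 2.34 Å (bond order 0.09), C5-O3 at 2.45 Å (0.03). The blind forecast that the path would run in one stage holds: the path has a single stage.

How high is the climb? The path's own top corresponds to a barrier of 41.0 kcal/mol in electronic energy above the minimum at the reactant end of the path at B3LYP-D3(BJ)/def2-SVP in the gas phase. A single-point energy on the same geometries yields a barrier of 46.1 kcal/mol in electronic energy above the minimum at the reactant end of the path at ωB97M-V/def2-TZVP//B3LYP-D3(BJ)/def2-SVP in the gas phase. On the height, the blind forecast of 44.0 kcal/mol for the barrier in electronic energy above the minimum at the reactant end of the path at B3LYP-D3(BJ)/def2-SVP in the gas phase was 3.0 kcal/mol too high.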